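Two bonds have to be made in `[CH:2]#[N+:6][CH2-:8].C[C:9]#[C:7]C(F)(F)F>>C[C:9]1=[C:7](C(F)(F)F)[CH:2]=[N:6][CH2:8]1`, C2-C7 and C8-C9, and none has to be broken. The step drawn here, read from left to right, is a 1,3-dipolar cycloaddition of a nitrile ylide to an alkyne. The nitrile ylide `[CH:2]#[N+:6][CH2-:8]` is a chain of three atoms: C2 carries one hydrogen and is triply bonded to N6, N6 bears the formal positive charge, and C8, a methylene end, bears the formal negative charge. The alkyne `C[C:9]#[C:7]C(F)(F)F` has its triple bond between C7 and C9, with the trifluoromethyl group on C7 and a methyl group on C9. The chain end C2 joins C7, and the chain end C8 joins C9. The triple bond between C7 and C9 becomes a double bond, and the triple bond between C2 and N6 becomes a double bond too. The product `C[C:9]1=[C:7](C(F)(F)F)[CH:2]=[N:6][CH2:8]1` holds a new five-membered ring of C2, N6, C8, C9 and C7 and carries no formal charges. The geometries come from B3LYP-D3(BJ)/def2-SVP; the barriers, electronic energies in the gas phase, count from the complex of the two partners. This step's barrier reads 12.2 kcal/mol at B3LYP/def2-SVP and 9.8 kcal/mol at B3LYP-D3(BJ)/def2-SVP, a move by -2.4 kcal/mol. Over 42 steps of the class, computed alike, that change has a median of -1.7 kcal/mol; its middle eight tenths run from -2.8 kcal/mol to -0.5 kcal/mol: this step lies inside that span. What carries over to a next step computed alike is the barrier at B3LYP/def2-SVP plus the class's median, with an allowance of 1.2 kcal/mol, as an estimate of the barrier at B3LYP-D3(BJ)/def2-SVP: eight of ten or more of the counted steps lay inside. Left as it stands, this step's 12.2 kcal/mol at B3LYP/def2-SVP lies 2.4 kcal/mol from its barrier at B3LYP-D3(BJ)/def2-SVP; adding the median gives 10.5 kcal/mol and leaves 0.7 kcal/mol: within the allowance. This step is one of the 42 steps counted.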